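`C=C[C:5]#[N+:7][O-:2].CO[C:3]#[CH:4]>>C=C[c:5]1[n:7][o:2][c:3](OC)[cH:4]1`

`C=C[C:5]#[N+:7][O-:2].CC(C)(C)[C:3]#[CH:4]>>C=C[c:5]1[n:7][o:2][c:3](C(C)(C)C)[cH:4]1`

Taken from left to right as drawn, each of the two reactions is a 1,3-dipolar cycloaddition of a nitrile oxide to an alkyne.

One group separates the two reactions: the methoxy member carries a methoxy group on C3 of the alkyne, and the tert-butyl member carries a tert-butyl group on that atom. The left-hand side of each reaction holds two molecules. One is the nitrile oxide, the same molecule in both members, with its atoms C5, N7 and O2 in a chain, a triple bond joining C5 to N7, a positive formal charge on N7 and a negative one on O2. The other is a terminal alkyne, with C3 and C4 joined by a triple bond. The right-hand side holds one molecule, with C5, N7, O2, C3 and C4 in a five-membered ring. Two bonds are new there: C5-C4 and O2-C3. No bond is gone as drawn. In a Kekulé drawing of the ring, C5-N7 drops to a double bond, and C4-C3 drops to a double bond. The formal charges are absent on the right-hand side. On both sides the varied group sits directly on C3, an atom whose bonds change. Its attached atom is oxygen in the methoxy member and a quaternary carbon in the tert-butyl member.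

For both members the reaction energy is taken between the separate, relaxed molecules of the two sides, right-hand side less left-hand side; two reaction energies within 1.0 kcal/mol of each other are too close to call; otherwise the more negative one is named as the lower; reactants and products keep their gas-phase structures, and the solvent model is applied to these in a single-point calculation; the level B3LYP-D3(BJ)/def2-SVP and electronic energy are common to the four reaction energies.

The methoxy member has a reaction energy of -90.2 kcal/mol in the gas phase, the tert-butyl member one of -82.8 kcal/mol; the difference comes to 7.4 kcal/mol, and the lower value belongs to the methoxy member.

In a conductor-like polarizable continuum model of toluene, -89.1 kcal/mol is computed as the reaction energy of the methoxy member, -82.0 kcal/mol as that of the tert-butyl member; the two differ by 7.1 kcal/mol, with the methoxy member the lower.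

The difference, the tert-butyl member's reaction energy less the methoxy member's, is itself a reaction energy: that of a formal exchange, the tert-butyl member's reaction run forwards and the methoxy member's run backwards.

The shifts from the gas phase to the conductor-like model of toluene are +1.1 kcal/mol (the methoxy member) and +0.8 kcal/mol (the tert-butyl member); with its sign, the difference is +7.4 kcal/mol before and +7.1 kcal/mol after the change, 0.3 kcal/mol apart.

From 172 reactions of this class 245 pairs were formed and counted: this change of medium shifts a reaction energy by 1.2 kcal/mol and the difference within a pair by 0.2 kcal/mol, median sizes; in eight pairs out of ten the difference changes by at most 0.4 kcal/mol; for the 156 pairs that can be ranked in the gas phase, the ranking in the conductor-like model of toluene is the same in 147, reversed in none and too close to call in 9; the pairs counted for the class include this pair.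

For a pair of the class that was not counted, the difference in the gas phase serves as the estimate in the conductor-like model of toluene, to within 0.4 kcal/mol eight times out of ten; the ranking is kept in 147 of 156 ranked pairs; one reaction energy alone shifts by 1.2 kcal/mol in the median, at least double the 0.2 kcal/mol of a difference; the accuracy of the continuum model is not what these counts test.

In this pair the difference changes by 0.3 kcal/mol, within the rule's 0.4 kcal/mol; the methoxy member stays the lower member, in the gas phase and in the conductor-like model of toluene.

How often such an estimate holds was counted on some computed cases of the class; for further cases it may hold less often.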